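I start with the fork. Two molecules go in on both paths: `CC/[N:7]=[N+:2](\C)[N-:8]C(C)=O` and `Cl[C:4]#[CH:3]`. I read the nitrogen molecule atom by atom. Three nitrogens stand in a chain. N7 carries the ethyl group and a double bond to N2. N2 carries the methyl group and the formal plus charge. N8 carries the acetyl group and the formal minus charge. Now the other molecule. C3 carries the hydrogen, C4 carries the chlorine, and a triple bond joins them. The two ends of the chain are N7 and N8, and the two ends of the triple bond are C3 and C4, so there are two ways to pair them. That pairing is what differs between the paths.

I take path 1 as `CC/[N:7]=[N+:2](\C)[N-:8]C(C)=O.Cl[C:4]#[CH:3]>>CC[N:7]1[N:2](C)[N:8](C(C)=O)[C:4](Cl)=[CH:3]1`. Two bonds form: N7-C3 and N8-C4. The product is `CC[N:7]1[CH:3]=[C:4](Cl)[N:8](C(C)=O)[N:2]1C`, and there the chlorine sits on the ring carbon bonded to N8. I take path 2 as `CC/[N:7]=[N+:2](\C)[N-:8]C(C)=O.Cl[C:4]#[CH:3]>>CC[N:7]1[N:2](C)[N:8](C(C)=O)[CH:3]=[C:4]1Cl`. Two bonds form here too: N7-C4 and N8-C3. The product is `CC[N:7]1[C:4](Cl)=[CH:3][N:8](C(C)=O)[N:2]1C`, and there the chlorine sits on the ring carbon bonded to N7. Each product has a five-membered ring of N7, N2, N8, C3 and C4. In each of them N7-N2 drops to a single bond and C3-C4 drops to a double bond. C3 is bonded to N7 in the product of path 1 and to N8 in the product of path 2. C4 takes the opposite partner.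

Three things are open. How do the two new bonds of each path compare in progress? Where on its path does each saddle point stand? How high is each barrier, and how do the two compare?

I need a measure for the progress of a bond, and I fix it now: by bond order is meant the Wiberg bond order in the IAO basis, by charge the IAO charge, at B3LYP-D3(BJ)/def2-SVP.

I go to the saddle point of path 1. Do N7-C3 and N8-C4 move evenly? N7-C3 and N8-C4 are about equally far along at the transition state of path 1. The carbons of the old triple bond come next, and the calculation has a charge of -0.22 e on C3 at the transition state of path 1 and a charge of -0.12 e on C4.

Now path 2. At its saddle point the reacting atoms form a ring of five atoms. Do N7-C4 and N8-C3 move evenly? At the transition state of path 2, N7-C4 and N8-C3 are about equally far along. The same two carbons show a charge of -0.23 e on C3 at the transition state of path 2 and a charge of -0.12 e on C4.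

Where do the two saddle points stand between start and product? The transition state is early in both paths.

I turn to the heights. Unless something else is named, an energy here is an electronic energy at ωB97M-V/def2-TZVP on geometries from B3LYP-D3(BJ)/def2-SVP in the gas phase, and a barrier is counted from the separated molecules. How high is each barrier? In the calculation, the barrier in electronic energy above the separated molecules at ωB97M-V/def2-TZVP//B3LYP-D3(BJ)/def2-SVP in the gas phase on path 2, 11.7 kcal/mol, and that on path 1, 12.5 kcal/mol, are about the same. I want the gap as one figure: the barrier in electronic energy above the separated molecules at ωB97M-V/def2-TZVP//B3LYP-D3(BJ)/def2-SVP in the gas phase of path 1 and that of path 2 lie 0.8 kcal/mol apart, which counts as about the same. Can I name a winner from this? Path 2 and path 1 lie too close to name a winner.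

What about the saddle points themselves, set side by side? The two paths are about the same in the mean share of their change in bond order that the two forming bonds have made, the charge on N7, the charge on N8 and the synchronicity, all at the transition state.

The products still carry the chlorine in two different places. How do their energies compare? The reaction energy in electronic energy between the separate, relaxed molecules of the two sides at ωB97M-V/def2-TZVP//B3LYP-D3(BJ)/def2-SVP in the gas phase on path 1, -67.6 kcal/mol, is higher than that on path 2, -70.6 kcal/mol.

One question remains. How far does the gap hang on the method behind the geometries? The barrier in electronic energy above the separated molecules at B3LYP-D3(BJ)/def2-SVP in the gas phase on path 2, 5.6 kcal/mol, is lower than that on path 1, 7.2 kcal/mol.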